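A: Begin at the reactant end of the path, where no bond has started to change. The step as drawn is `C[C@H](c1ccc(Cl)cc1)[CH:2]=[O+:5][BH3-:4]>>C[C@H](c1ccc(Cl)cc1)[CH2:2][O:5][BH2:4]`.

B: As drawn, from left to right, this step is a hydride shift from boron to carbon in the Lewis adduct of a borane and a carbonyl compound.

A: On the left, C2 carries one hydrogen and is double-bonded to O5, which bears a formal positive charge. O5 is also bonded to B4, which bears a formal negative charge and holds three hydrogens, H4 among them. C2 is joined to a carbon stereocentre with a methyl group and a para-chlorophenyl ring on it.

B: On the right, the former H4 stands on C2, which now carries two hydrogens. B4 holds the other two hydrogens and stays bonded to O5, and neither O5 nor B4 bears a formal charge.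

A: So H4-C2 forms, B4-H4 breaks, and C2-O5 drops to a single bond. B4-O5 is drawn single on both sides. The methyl group and the chlorophenyl ring stay on the stereocentre on both sides of the arrow.

B: H4 is the one named hydrogen, and it is the one that changes partner. B4 gives it up and C2 receives it.

A: For the numbers, energies are given in electronic energy at B3LYP-D3(BJ)/def2-SVP in the gas phase, unless something else is named, and a barrier is counted from the minimum at the reactant end of the path. Also, by bond order is meant the Wiberg bond order in the IAO basis.

B: Look at H4 and the two atoms it binds across the step, B4 and C2.

A: 2% into the stretch of the path in which the bonds change, the electronic energy at B3LYP-D3(BJ)/def2-SVP in the gas phase stands at 15.1 kcal/mol above the minimum at the reactant end of the path; H4-C2 is 2.11 Å long (bond order 0.05), B4-H4 is 1.24 Å long (0.89).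

B: For H4 to pass from B4 to C2, where does the transition state lie?

A: The transition state comes at 3% of the stretch of the path in which the bonds change.

B: How high is the barrier for that passage of H4?

A: The calculation gives a barrier of 15.2 kcal/mol in electronic energy above the minimum at the reactant end of the path at B3LYP-D3(BJ)/def2-SVP in the gas phase. Beside it stands a barrier of 13.5 kcal/mol in electronic energy above the minimum at the reactant end of the path at ωB97M-V/def2-TZVP//B3LYP-D3(BJ)/def2-SVP in the gas phase.

B: How far have the changes around H4 come at the transition state?

A: Judged by how far the bond changes have come at the transition state, 6% on average (under 40% early, over 60% late), the transition state is early; the per cent of the stretch says where it lies on the way, which is another measure. The path runs in two stages through a single transition state, with no minimum between them.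

B: Look again at H4-C2 and B4-H4.

A: 98% into the stretch of the path in which the bonds change, the electronic energy at B3LYP-D3(BJ)/def2-SVP in the gas phase stands at 13.0 kcal/mol below the minimum at the reactant end of the path; H4-C2 is 1.12 Å long (bond order 0.88), B4-H4 is 2.00 Å long (0.04). At 98% of that stretch the path is not yet at its end: the energy there lies 24.2 kcal/mol above the minimum at the product end of the path. The calculation finds a reaction energy of -37.2 kcal/mol in electronic energy between the minima at the two ends of the path at B3LYP-D3(BJ)/def2-SVP in the gas phase.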